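`CC[N:2](CC)[C@@H:5]1[CH2:1][C@@H:8]([NH:4]c2ccnc3cc(Cl)ccc23)[CH2:6][CH2:3][CH2:7]1`

A: The part that moves is the carbon ring C5-C7-C3-C6-C8-C1 of this molecule: `CC[N:2](CC)[C@@H:5]1[CH2:1][C@@H:8]([NH:4]c2ccnc3cc(Cl)ccc23)[CH2:6][CH2:3][CH2:7]1`

B: What kind of change is this?

A: No bond forms or breaks: this is a cyclohexane ring leaving its chair. The ring members C1, C6, C3 and C7 are plain methylene groups, and C1 stands between C5 and C8, the carbons bearing the nitrogens.

B: How do those nitrogens stand at the start?

A: The chair is the one in which N2 on C5 is equatorial and N4 on C8 is axial. N2 carries two ethyl groups, while N4 carries one hydrogen and joins C8 to the pyridine half of a quinoline whose benzene half holds a chlorine.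

B: Where do the figures come from?

A: OrbMol v2 (a neural network potential) yielded both energies and geometries. Before those figures, hear the forecast, made from the drawing and the motion alone.

B: The forecaster began from the plain cyclohexane picture, in which the ring left the chair over a crest shaped like a half-chair, with several ring torsions forced toward eclipsing, and came to rest in a twist-boat. It noted that the nitrogen groups lay trans across C1, which forced one of them to be axial, and it gave the equatorial site to the bulky diethylamino group on C5. It put the arylamino group on C8 in the axial site, with gauche contacts to axial hydrogens, but judged that penalty modest, because the link through N4 was slim and flexible and dispersion between the quinoline and the ring softened it further. It reasoned that the starting chair already carried this strain and that the twist-boat offered both groups roomy positions, which placed the end somewhat less uphill than in the parent ring. It allowed a faint extra gain from the hydrogen on N4 drawing toward N2, though it judged that geometry poor for a true hydrogen bond. It trimmed the barrier a little, as axial strain eased at the crest, then added a little back for the eclipsing around C5 and its tertiary amine.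

A: What shape did the calculation find?

B: A chair lies at the start and a twist-boat at the end. The ring's puckering amplitude is 0.57 Å in the chair, 0.60 Å at the transition state and 0.80 Å in the twist-boat.

A: And the energies?

B: Counting starts at the starting form, in gas-phase electronic energy. The path opens with a climb of 10.4 kcal/mol to the saddle point. One starting conformer stands behind the barrier.

A: How did the forecast do on the barrier?

B: The guess for the barrier, 10.2 kcal/mol, was 0.2 kcal/mol too low.

A: And at the end of the path?

B: The end lies 5.3 kcal/mol above the start. From that end the ring faces 5.1 kcal/mol for the reverse step.

A: What of the forecast there?

B: On the end minus the start the forecaster gave 4.7 kcal/mol, which is 0.6 kcal/mol too low.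

A: What target lay behind those energies?

B: The potential approximates ωB97M-V/def2-TZVPD.

A: What remains open about this chair?

B: Whether this chair is the lower of the two was not computed. This is the first leg of a ring inversion; the way on to the other chair was not computed.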